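Given `CC[c:2]1o[cH:1][cH:8][cH:6]1` and `c1cc(C[CH:3]=[O:9])co1`, what matters for the barrier: the ring carbon that C3 bonds to, or the endo or exo name of the path?

Reading the structures for my own use. In the ethylfuran, C2 carries the ethyl group, C1 carries a hydrogen, and each of them is bonded to the ring oxygen; C6 and C8 link them on the other side of the ring. In the aldehyde, C3 is the carbonyl carbon, double-bonded to O9 and joined through a methylene group to a furan ring that comes through every path unchanged.

The fork is which end of the aldehyde goes to which end of the ethylfuran. The meta paths run as `CC[c:2]1o[cH:1][cH:8][cH:6]1.c1cc(C[CH:3]=[O:9])co1>>CC[C@:2]12O[C@H:1]([CH:8]=[CH:6]1)[C@H:3](Cc1ccoc1)[O:9]2`: C1-C3 forms and C2-O9 forms. The ortho paths run as `CC[c:2]1o[cH:1][cH:8][cH:6]1.c1cc(C[CH:3]=[O:9])co1>>CC[C@@:2]12O[C@@H:1]([CH:8]=[CH:6]1)[O:9][C@H:3]2Cc1ccoc1`: C2-C3 forms and C1-O9 forms. Worth keeping straight: in the meta products C2 ends up bonded to two oxygens, the old ring oxygen and O9, whereas in the ortho products C1 is the carbon with those two oxygens and C2 holds on to its ethyl group beside the new bond to C3.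

Each pairing then goes under two names, with the same bonds forming. The exo meta product is `CC[C@:2]12[CH:6]=[CH:8][C@H:1](O1)[C@H:3](Cc1ccoc1)[O:9]2`, set beside `CC[C@@:2]12[CH:6]=[CH:8][C@@H:1](O1)[C@H:3](Cc1ccoc1)[O:9]2` for endo meta; the exo ortho product is `CC[C@:2]12[CH:6]=[CH:8][C@H:1]([O:9][C@H:3]1Cc1ccoc1)O2`, set beside `CC[C@@:2]12[CH:6]=[CH:8][C@@H:1]([O:9][C@H:3]1Cc1ccoc1)O2` for endo ortho. On all four paths the reacting atoms form a ring of six at the transition state. In that one step C8-C6 rises to a double bond, C1-C8 and C6-C2 drop to single bonds, and C3-O9 drops to a single bond.

Open questions for these notes: at each transition state, how far has each new bond come? Which of the pair is further along, and does the answer change across the fork? How high is each barrier?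

For the progress numbers, bond orders are Wiberg bond orders in the IAO basis, at B3LYP-D3(BJ)/def2-SVP.

Start with endo meta. C1-C3 stands at 64% of its change in bond order at the transition state of the endo meta path, and C2-O9 stands at 38% of its change in bond order. As one figure, the two forming bonds have made 51% of their change in bond order on average.

Exo meta is next, with the same new bonds. C1-C3 stands at 64% of its change in bond order at the transition state of the exo meta path, and C2-O9 stands at 37% of its change in bond order. As one figure, the two forming bonds have made 50% of their change in bond order on average.

Across the fork the new bonds are C2-C3 and C1-O9. On endo ortho, C2-C3 stands at 63% of its change in bond order at the transition state of the endo ortho path, and C1-O9 stands at 40% of its change in bond order. As one figure, the two forming bonds have made 52% of their change in bond order on average.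

Exo ortho comes last. C2-C3 stands at 62% of its change in bond order at the transition state of the exo ortho path, and C1-O9 stands at 41% of its change in bond order. As one figure, the two forming bonds have made 51% of their change in bond order on average.

With the four transition states written down, the heights come next. Here the level is ωB97M-V/def2-TZVP//B3LYP-D3(BJ)/def2-SVP in the gas phase, energies are told in electronic energy and a barrier is measured from the separated molecules, save where something else is named. Computed, the four paths stand in rising order of the barrier in electronic energy above the separated molecules at ωB97M-V/def2-TZVP//B3LYP-D3(BJ)/def2-SVP in the gas phase: the endo meta path, 20.5 kcal/mol, and the exo meta path, 20.9 kcal/mol, about the same; the endo ortho path, 24.2 kcal/mol; the exo ortho path, 25.3 kcal/mol. The series spans a range of 4.8 kcal/mol between the lowest and the highest value of the barrier in electronic energy above the separated molecules at ωB97M-V/def2-TZVP//B3LYP-D3(BJ)/def2-SVP in the gas phase in the series.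

Now the meta pair on its own: the barrier in electronic energy above the separated molecules at ωB97M-V/def2-TZVP//B3LYP-D3(BJ)/def2-SVP in the gas phase of the endo meta path and that of the exo meta path lie 0.4 kcal/mol apart, which counts as about the same. The endo meta path and the exo meta path lie too close to name a winner. Across the fork on the endo side, the barrier in electronic energy above the separated molecules at ωB97M-V/def2-TZVP//B3LYP-D3(BJ)/def2-SVP in the gas phase of the endo meta path lies 3.7 kcal/mol below that of the endo ortho path. Set beside exo ortho, the barrier in electronic energy above the separated molecules at ωB97M-V/def2-TZVP//B3LYP-D3(BJ)/def2-SVP in the gas phase of the endo meta path lies 4.8 kcal/mol below that of the exo ortho path.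

What sets the transition states apart? Take the order of the new bonds. C1-C3 is further along than C2-O9 at the transition state of the endo meta path, and at the transition state of the exo meta path, C1-C3 is further along than C2-O9. On the ortho side, at the transition state of the endo ortho path, C1-O9 is less advanced than C2-C3.

How even is the bond making? The meta transition states show a synchronicity of 0.75 at the transition state of the endo meta path and a synchronicity of 0.74 at the transition state of the exo meta path. The ortho ones show a synchronicity of 0.78 at the transition state of the endo ortho path and a synchronicity of 0.80 at the transition state of the exo ortho path. And where on the path do they stand? The transition state is central in all four paths.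

Now the two sides of each path: the calculation places them in rising order of the reaction energy in electronic energy between the separate, relaxed molecules of the two sides at ωB97M-V/def2-TZVP//B3LYP-D3(BJ)/def2-SVP in the gas phase: the exo meta path, -2.5 kcal/mol, and the endo meta path, -1.6 kcal/mol, about the same; the endo ortho path, -0.4 kcal/mol, and the exo ortho path, 0.4 kcal/mol, about the same.

Does the reaction energy go along with the barrier here?

Among the four paths, in every pair that differs in both, the lower barrier in electronic energy above the separated molecules at ωB97M-V/def2-TZVP//B3LYP-D3(BJ)/def2-SVP in the gas phase goes with the lower reaction energy between the separate, relaxed molecules of the two sides; in one further pair the barrier differs though the reaction energy does not.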